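`C[C:7](=[O:2])/[CH:4]=[CH:3]\[O:5][C:6](=O)c1ccc(F)cc1>>C/[C:7]([O:2][C:6](=O)c1ccc(F)cc1)=[CH:4]/[CH:3]=[O:5]`

`C[C:7](=[O:2])/[CH:4]=[CH:3]\[O:5][CH:6]=O>>C/[C:7]([O:2][CH:6]=O)=[CH:4]/[CH:3]=[O:5]`

One class holds both reactions shown: taken from left to right as drawn, either one is a 1,5-shift of an acyl group between the two oxygens of an enol ester of a 1,3-dicarbonyl compound.

One group separates the two structures: the group on C6, a 4-fluorophenyl ring in the 4-fluorophenyl member and a hydrogen atom in the hydrogen member. On the left-hand side of each reaction stands a ketone, with a methyl group and O2 on C7. C7 is joined to C4, and C4 carries a double bond to C3. C3 bears O5, and O5 holds the acyl carbon C6, so the left-hand molecule is an enol ester. On the right-hand side, C6 sits on O2, the ketone oxygen of the left-hand side, and O5 is now the oxygen of an aldehyde at C3. The new bond is O2-C6, and the O5-C6 bond is lost. C7-C4 rises to a double bond, and so does C3-O5. O2-C7 drops to a single bond, and so does C4-C3. All of this is the same in both members. The group that differs stands on C6 on both sides, and C6 is itself an atom whose bonds change: it is bound to O5 on the left and to O2 on the right. In the 4-fluorophenyl member a ring carbon is joined to C6, and the fluorine sits on the ring carbon opposite that one, away from the atoms whose bonds change.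

At neither level is a structure relaxed again: reactants and products stand as optimised at B3LYP-D3(BJ)/def2-SVP; only the level changes; the reaction energies stay electronic and in the gas phase; either member's reaction energy is a difference between the reactant and the product, each at its lowest located minimum: right-hand side less left-hand side; reaction energies are ranked with their signs, the more negative being the lower, and not ranked at 1.0 kcal/mol or less apart.

The 4-fluorophenyl member's reaction energy at B3LYP/def2-SVP amounts to 4.6 kcal/mol, the hydrogen member's to 2.9 kcal/mol: the hydrogen member is lower in reaction energy by 1.7 kcal/mol.

The 4-fluorophenyl member has a reaction energy of 3.5 kcal/mol at B3LYP-D3(BJ)/def2-SVP, the hydrogen member one of 2.7 kcal/mol; with a difference of 0.8 kcal/mol no lower member is named.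

The difference, the hydrogen member's reaction energy less the 4-fluorophenyl member's, is itself a reaction energy: that of a formal exchange, the hydrogen member's reaction run forwards and the 4-fluorophenyl member's run backwards.

From B3LYP/def2-SVP to B3LYP-D3(BJ)/def2-SVP, -1.1 kcal/mol is the shift of the 4-fluorophenyl member's reaction energy and -0.2 kcal/mol that of the hydrogen member's; the difference was -1.7 kcal/mol and becomes -0.8 kcal/mol: a change of 0.9 kcal/mol.

The count for this class covers 311 pairs built from 235 reactions: a pair's difference changes by a median of 0.3 kcal/mol, against 0.6 kcal/mol for a reaction energy alone, both as sizes; in eight pairs out of ten the change is 1.0 kcal/mol or less; for the 104 pairs that can be ranked at B3LYP/def2-SVP, the ranking at B3LYP-D3(BJ)/def2-SVP is the same in 61, reversed in 2 and too close to call in 41; this pair was itself counted.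

Looking ahead to the next pair of this class, the difference at B3LYP/def2-SVP is kept as the estimate at B3LYP-D3(BJ)/def2-SVP, with 1.0 kcal/mol either way covering eight cases out of ten; of the 104 ranked pairs the ranking survives in 61; one reaction energy alone shifts by 0.6 kcal/mol in the median, at least double the 0.3 kcal/mol of a difference; whether either level is right in itself, these counts do not say.

Held against that rule, this pair's difference changes by 0.9 kcal/mol, within the rule's 1.0 kcal/mol; and a ranking is possible at B3LYP/def2-SVP (the hydrogen member lower) but not at B3LYP-D3(BJ)/def2-SVP.

How often such an estimate holds was counted on some computed cases of the class; for further cases it may hold less often.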